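The forecaster could see the structures, the level, the medium and the bonds that change; it could see no number of the calculation. The step as drawn is `Fc1c(F)c(F)c([CH:9]=[CH2:7])c(F)c1F.C[C:8](=[O:2])[O:10][OH:1]>>Fc1c(F)c(F)c([C@H:9]2[CH2:7][O:1]2)c(F)c1F.C[C:8]([OH:2])=[O:10]`. The step drawn here, read from left to right, is an epoxidation of an alkene by a peracid (the Prilezhaev reaction). Partner A is `[CH2:7]=[CH:9]c1c(F)c(F)c(F)c(F)c1F`, which bears C7 and C9, and partner B is `C[C:8](=[O:2])[O:10][OH:1]`, which bears O1, O2, H1, C8 and O10.

What can be read off the drawing? C9 carries a ring bearing five fluorine atoms, and C7 is the terminal methylene end of the double bond. O10 joins O1 to C8, O2 is the carbonyl oxygen on C8, and H1 stands on O1. Three bonds form, C7-O1, C9-O1 and H1-O2, and two break, O1-H1 and O1-O10.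

What should the step look like from those structures alone? The forecaster pictured O1 passing to both alkene carbons in a single step while the proton moved over to O2. It reasoned that the proton would lag behind the oxygen transfer, so that O1-H1 would stretch only slightly at the transition state. The forecaster argued that the fluorinated ring would pull density from the double bond, and that this would push the barrier up for an electrophilic attack. It reasoned that C7 would be the more nucleophilic end of the alkene, and that O1 would approach C7 more closely and stay at a longer distance from C9. The forecaster concluded that long carbon-oxygen bonds, a partly broken peroxide bond and a scarcely moved proton would mark an early transition state.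

How much does the step cost? For everything that comes now, the level is ωB97M-V/def2-TZVP//B3LYP-D3(BJ)/def2-SVP in the gas phase, the energies are given in electronic energy and a barrier is counted from the separated molecules, unless something else is named. For the step as a whole the calculation places a reaction energy that comes to -46.1 kcal/mol between the separate, relaxed molecules of the two sides, in electronic energy at ωB97M-V/def2-TZVP//B3LYP-D3(BJ)/def2-SVP in the gas phase. One set of structures, the saddle point and the minima on both sides as optimised at B3LYP-D3(BJ)/def2-SVP, gives a barrier in electronic energy above the separated molecules in the gas phase of 13.2 kcal/mol at B3LYP-D3(BJ)/def2-SVP, 11.4 kcal/mol at B3LYP-D3(BJ)/6-31G(d), 18.3 kcal/mol at PBE0-D3(BJ)/def2-TZVP, 24.2 kcal/mol at ωB97X-D/def2-SVP and 26.2 kcal/mol at ωB97M-V/def2-TZVP. The blind forecast of 17.5 kcal/mol for the barrier in electronic energy above the separated molecules at ωB97M-V/def2-TZVP//B3LYP-D3(BJ)/def2-SVP in the gas phase came out 8.7 kcal/mol too low.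

Which of the two molecules pays for reaching the saddle point? The electronic distortion energy of partner A at B3LYP-D3(BJ)/def2-SVP in the gas phase, 2.5 kcal/mol, is smaller than that of partner B, 26.2 kcal/mol. Against that stands an electronic interaction energy of -15.5 kcal/mol between the two distorted partners at the transition state at B3LYP-D3(BJ)/def2-SVP in the gas phase.

How do the frontier orbitals of the separate molecules line up? Partner A has the HOMO of partner A at -6.9 eV at B3LYP-D3(BJ)/def2-SVP and the LUMO of partner A at -1.8 eV at B3LYP-D3(BJ)/def2-SVP. Partner B has the HOMO of partner B at -7.8 eV at B3LYP-D3(BJ)/def2-SVP and the LUMO of partner B at -0.4 eV at B3LYP-D3(BJ)/def2-SVP. Between the two molecules, the gap from the HOMO of partner B to the LUMO of partner A at B3LYP-D3(BJ)/def2-SVP, 6.0 eV, is smaller than the gap from the HOMO of partner A to the LUMO of partner B at B3LYP-D3(BJ)/def2-SVP, 6.5 eV.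

What does the saddle point itself look like? The optimised structure has a single imaginary frequency of 488i cm-1. On the side of the two carbons it shows a C7-O1 distance of 1.89 Å at the transition state and a C9-O1 distance of 2.29 Å. The forecast of 2.25 Å for C9-O1 came out 0.04 Å too short, which counts as a hit.

The proton is the next question. Its bond starts from an O1-H1 distance of 0.99 Å at the reactant end of the path and stands at an O1-H1 distance of 1.01 Å at the transition state. The forecast of 1.10 Å for O1-H1 came out 0.09 Å too long, which counts as a hit.

Two distances remain to be settled. Across the peroxide link the path runs from an O1-O10 distance of 1.43 Å at the reactant end of the path to an O1-O10 distance of 1.83 Å at the transition state. On the receiving side of the proton the saddle point has an H1-O2 distance of 1.62 Å.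

The last question is the stage the bonds have reached at the saddle point. Here, by bond order is meant the Wiberg bond order in the IAO basis, by charge the IAO charge, at B3LYP-D3(BJ)/def2-SVP. In these terms, the bond order of C9-O1 at the transition state, 0.21, is smaller than that of C7-O1, 0.42, and the bond order of O1-H1 at the transition state, 0.71, is larger than that of O1-O10, 0.51. For the carbon-oxygen pair, C7-O1 has made 45% of its change in bond order at the transition state, and C9-O1 has made 23% of its change in bond order. For the peroxide link, O1-O10 has made 48% of its change in bond order. For the proton, O1-H1 has made 10% of its change in bond order, and H1-O2 has made 12% of its change in bond order. Over all of them, the several forming and breaking bonds have made 28% of their change in bond order on average, and the structure has a synchronicity of 0.66 at the transition state. The blind forecast that the transition state would be early holds: this is an early transition state.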